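A: Read the groups off `c1cc(c([c:2]c1[C@H]1Oc2ccccc2C=C1)OC[CH:1]=[CH2:6])OC>>C1=Cc2ccccc2O[C@@H]1c1[c:2]2[C@H:1]([CH2:6])COc2c(OC)cc1`. C2 is a carbon of the benzene ring; it bears the unpaired electron and carries no hydrogen. One ring neighbour of C2 carries the allyl ether oxygen, and the other carries the fused oxygen ring system. The methoxy group stands on the ring carbon beyond the one with the ether oxygen. C1 is the inner alkene carbon, joined through a methylene group to the ether oxygen, and C6 is the terminal methylene carbon.

B: Which bonds change?

A: C1-C2 forms, and C6-C1 becomes single. In the product the unpaired electron stands on C6.

A: In kind, the step is an attack of an aryl radical on an allyl group that closes a five-membered ring.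

B: How long is the forming bond at the saddle point, and what has happened to the alkene bond there?

A: In the reactant the alkene has a C6-C1 length of 1.32 Å at the path's start. The transition state shows C1-C2 measuring 2.31 Å in the transition state, alongside C6-C1 at 1.35 Å in the transition state.

B: And in the product?

A: The computed structure has a C1-C2 distance of 1.52 Å at the product end of the path and C6-C1 at 1.49 Å at the product end.

B: What is the barrier, and where does the step come out?

A: Here, gas-phase electronic energy is meant, measured from the minimum on the reactant side. OrbMol v2 (a neural network potential) provided structures and energies. The climb comes out as a 4.2 kcal/mol barrier. The whole step carries a -31.0 kcal/mol reaction energy from one end of the path to the other. One initial conformer stands behind the barrier. The potential was built to copy ωB97M-V with def2-TZVPD.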